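`Clc1ccccc1[C:6]#[N+:5][S-:7].FC(F)(F)[C:9]#[CH:2]`

C6-C9 and S7-C2 are the two bonds to make, and nothing has to break outright: C6-N5 and C9-C2, both triple bonds as drawn in the reactants, stay in place as bonds of the new ring, and the order of each goes down. Whole reaction, for reference: `Clc1ccccc1[C:6]#[N+:5][S-:7].FC(F)(F)[C:9]#[CH:2]>>FC(F)(F)[c:9]1[c:6](-c2ccccc2Cl)[n:5][s:7][cH:2]1`.

One reactant is an aryl nitrile sulfide, `Clc1ccccc1[C:6]#[N+:5][S-:7]`. Reading along its reacting chain gives C6, N5, S7: C6 is triple-bonded to N5, N5 carries a positive formal charge, and S7 is the terminal atom, with a negative formal charge and no substituent. C6 carries the aryl group, a benzene ring with a chlorine ortho to the ring carbon attached to C6. That benzene ring and its chlorine are drawn the same way in the reactant and in the product.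

The other reactant is trifluoropropyne, `FC(F)(F)[C:9]#[CH:2]`, a terminal alkyne. C2 is the terminal carbon and carries one hydrogen. C9 is the inner alkyne carbon and carries the trifluoromethyl group.

The product is an isothiazole, `FC(F)(F)c1csnc1-c1ccccc1Cl`, a five-membered ring with one sulfur, one nitrogen and three carbons, drawn with no formal charges. With labels it is `FC(F)(F)[c:9]1[c:6](-c2ccccc2Cl)[n:5][s:7][cH:2]1`. Going round the ring gives S7, N5, C6, C9, C2 and back to S7, so sulfur and nitrogen are ring neighbours, the same pair of atoms that were joined in the nitrile sulfide. The chlorophenyl group ends up on C6, between N5 and C9. The trifluoromethyl group ends up on C9, between C6 and C2, so the two substituents sit on adjacent ring carbons. The hydrogen stays on C2, the ring carbon attached to S7.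

For this reaction's class there is a card, counted over 59 reactions that we computed ourselves; as drawn, each is a 1,3-dipolar cycloaddition of a nitrile sulfide to an alkyne, and each has a path that joins its two ends; all of them vary in the group on the nitrile sulfide's carbon and in the group on the triple bond. A barrier counts from the separated molecules; all energies are electronic, at ωB97M-V/def2-TZVP//B3LYP-D3(BJ)/def2-SVP in the gas phase. On the card the middle eight tenths of the barriers run from 5.0 kcal/mol to 13.3 kcal/mol, around a median of 6.8 kcal/mol. As an estimate for a member left out, the median of the others has a mean absolute error of 3.2 kcal/mol; for 37% of the members it lies within two kcal/mol. For this reaction the estimate, the median of the other members, is 7.2 kcal/mol. Its calculated barrier is 6.1 kcal/mol. This barrier lies inside the span in which eight of ten of the card's barriers lie. The estimate is 1.1 kcal/mol too high; this miss is smaller than the card's mean error, 3.2 kcal/mol. At the saddle point, C6-C9 measures 2.31 Å to 2.45 Å in eight of ten of the card's reactions, 2.40 Å by the card's estimate and 2.41 Å in the calculation; S7-C2 measures 2.55 Å to 2.75 Å in eight of ten of the card's reactions, 2.65 Å by the card's estimate and 2.61 Å in the calculation. Judged by how far the bond changes have come, the transition state is early.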